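Student: If a paper quotes a barrier for this ring opening, how much does that number depend on the level it was obtained at?

Tutor: Let us begin with the molecule itself, `N[C@H:2]1[C:8](=O)[N:9](O)[CH2:3]1`. It is a ring of four atoms: C2, C8, N9 and C3. C2 carries an amino group. C8 is the carbonyl carbon, with its oxygen outside the ring. N9 carries a hydroxyl group, and C3 is a methylene group that joins N9 back to C2.

The products are `N[CH:2]=[CH2:3]` and `O=[C:8]=[N:9]O`, so the ring must come apart into two pieces of two ring atoms each. C2-C8 breaks and C3-N9 breaks. What stays is C2-C3, which rises to a double bond, and N9-C8, which rises to a double bond as well. The amino group ends up on the new alkene, the hydroxyl group on the nitrogen of the other fragment. At the saddle point the reacting atoms form a ring of four atoms.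

Now to your question, which needs a convention for the energies. Throughout what I say, the level is B3LYP-D3(BJ)/def2-SVP in the gas phase and the energies are given in electronic energy, unless something else is named; a barrier is counted from the minimum at the reactant end of the path. The saddle point and the minima on both sides of it were optimised there, and each further level is a single point on those structures. Three things are open. What happens to the barrier when the same level is taken in its form without the added term in its name? What happens on going to each of the two other levels with the other basis set? And how high is the barrier in each case?

Take the shifts one by one, starting with the closest relative by name. For that one, in electronic energy in the gas phase, the change from B3LYP-D3(BJ)/def2-SVP to B3LYP/def2-SVP//B3LYP-D3(BJ)/def2-SVP moves the barrier, counted from the minimum at the reactant end of the path, by 0.4 kcal/mol, which counts as about the same. Next in line, in electronic energy in the gas phase, the change from B3LYP-D3(BJ)/def2-SVP to M06-2X/def2-TZVP//B3LYP-D3(BJ)/def2-SVP raises the barrier, counted from the minimum at the reactant end of the path, by 2.6 kcal/mol. For the remaining level, in electronic energy in the gas phase, the change from B3LYP-D3(BJ)/def2-SVP to ωB97M-V/def2-TZVP//B3LYP-D3(BJ)/def2-SVP raises the barrier, counted from the minimum at the reactant end of the path, by 2.7 kcal/mol.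

With the shifts in hand we can put down the barriers themselves, in the same order of levels. Here the answer for this one saddle point is that, keeping the structures of the saddle point and of the minima on both sides as B3LYP-D3(BJ)/def2-SVP gave them, the barrier in electronic energy above the minimum at the reactant end of the path in the gas phase is 45.8 kcal/mol at B3LYP-D3(BJ)/def2-SVP, 46.2 kcal/mol at B3LYP/def2-SVP, 48.4 kcal/mol at M06-2X/def2-TZVP and 48.5 kcal/mol at ωB97M-V/def2-TZVP.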